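`CC(C)C[C:4](=[O:6])[N:9](C)[SiH3:3]`

Three groups sit on N9 in the drawing: a methyl group, the silyl group at Si3 with its three hydrogens, and the carbonyl carbon C4, which also carries O6 and an isobutyl chain joined through its methylene carbon: `CC(C)C[C:4](=[O:6])[N:9](C)[SiH3:3]>>CC(C)C/[C:4]([O:6][SiH3:3])=[N:9]\C`. As drawn, from left to right, this step is a 1,3-shift of a silyl group from nitrogen to oxygen. The molecule on the left is an amide with silicon on its nitrogen, and O6 is a carbonyl oxygen with C4 as its one partner. The molecule on the right is a silyl imidate. Si3-O6 is the new bond on the product side, and Si3-N9 is gone. N9-C4 rises to a double bond, and C4-O6 drops to a single bond. In the product, N9 has two partners, C4 and the methyl carbon, and O6 has two, C4 and Si3. Only the level of the energy changes: the geometries are those of B3LYP-D3(BJ)/def2-SVP; the comparison is of electronic energies in the gas phase; reaction energies are differences between the reactant and the product, each at its lowest located minimum. At B3LYP-D3(BJ)/def2-SVP this step's reaction energy is 5.5 kcal/mol; at B3LYP-D3(BJ)/def2-TZVP it is 3.5 kcal/mol: the reaction energy shifts by -2.0 kcal/mol. Over 198 counted steps of this class, the shift has a median of -1.7 kcal/mol, eight of ten from -2.3 kcal/mol to -1.5 kcal/mol; among those counted, this step lies inside that span. With a further step of this class in hand, take 1.7 kcal/mol off its reaction energy at B3LYP-D3(BJ)/def2-SVP to estimate the one at B3LYP-D3(BJ)/def2-TZVP, usually to within 0.6 kcal/mol, as far as that span reaches from the median; the margin tells how well the one level can stand in for the other in this class, not how accurate either is. Worked on this step, 5.5 kcal/mol less 1.7 kcal/mol makes 3.8 kcal/mol, against 3.5 kcal/mol at B3LYP-D3(BJ)/def2-TZVP, a gap of 0.3 kcal/mol, inside the margin.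

How often such an estimate holds was counted on some computed cases of the class; for further cases it may hold less often.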